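`C[C@@:9]1(C2OCCO2)[CH2:1][O:6][C:2]1=O`

Read as drawn, the reactant carries its substituents on one carbon. C9 is a quaternary centre: it bears a methyl group and a five-membered ring with two oxygens, and it is joined to the methylene carbon C1 and to the carbonyl carbon C2. C1 is bonded to the ring oxygen O6, and O6 closes back to C2, so the lactone is a four-membered ring. The step under discussion is `C[C@@:9]1(C2OCCO2)[CH2:1][O:6][C:2]1=O>>C[C:9](C1OCCO1)=[CH2:1].O=[C:2]=[O:6]`. As drawn, from left to right, this step is a loss of carbon dioxide from a beta-lactone ([2+2] cycloreversion to an alkene).

The changes can be read from the two sides. C9-C2 breaks and C1-O6 breaks. C9-C1 rises to a double bond, and O6-C2 rises to a double bond. The methyl group and the five-membered ring stay on C9 in the alkene `C=C(C)C1OCCO1`, while C2 departs with O6 and its carbonyl oxygen as `O=C=O`.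

The saddle point of this step and the minima on both sides were optimised at B3LYP-D3(BJ)/def2-SVP. Every other level in this discussion is a single point on those geometries. What is open is a matter of numbers. How high is the barrier at the level of the geometry, and how far does the number differ at each of the other levels? What is the reaction energy at each of them?

In what follows, barriers are counted from the reactant at its lowest located minimum; unless something else is named they are given in electronic energy, in the gas phase, at B3LYP-D3(BJ)/def2-SVP. The shifts come first, one level after another. Going from B3LYP-D3(BJ)/def2-SVP to B3LYP/6-31G(d)//B3LYP-D3(BJ)/def2-SVP, in electronic energy in the gas phase, moves the barrier, counted from the reactant at its lowest located minimum, by 0.6 kcal/mol, which counts as about the same. Two levels with one functional and two basis sets come next. Going from B3LYP-D3(BJ)/def2-SVP to M06-2X/6-311+G(d,p)//B3LYP-D3(BJ)/def2-SVP, in electronic energy in the gas phase, raises the barrier, counted from the reactant at its lowest located minimum, by 4.5 kcal/mol. Next, going from B3LYP-D3(BJ)/def2-SVP to M06-2X/def2-TZVP//B3LYP-D3(BJ)/def2-SVP, in electronic energy in the gas phase, raises the barrier, counted from the reactant at its lowest located minimum, by 4.6 kcal/mol. One level remains. Going from B3LYP-D3(BJ)/def2-SVP to PBE0-D3(BJ)/def2-TZVP//B3LYP-D3(BJ)/def2-SVP, in electronic energy in the gas phase, raises the barrier, counted from the reactant at its lowest located minimum, by 1.8 kcal/mol.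

How high, then, is the barrier at each of these levels? The barrier in electronic energy above the reactant at its lowest located minimum in the gas phase, always with the saddle point and the minima on both sides as optimised at B3LYP-D3(BJ)/def2-SVP, comes to 41.8 kcal/mol at B3LYP-D3(BJ)/def2-SVP, 41.2 kcal/mol at B3LYP/6-31G(d), 46.3 kcal/mol at M06-2X/6-311+G(d,p), 46.4 kcal/mol at M06-2X/def2-TZVP and 43.6 kcal/mol at PBE0-D3(BJ)/def2-TZVP.

The other open number belongs to the whole step, from the lactone to the alkene and carbon dioxide. For this change the calculation assigns a reaction energy in electronic energy between the separate, relaxed molecules of the two sides at B3LYP-D3(BJ)/def2-SVP in the gas phase that comes to -8.1 kcal/mol. The next value is a reaction energy in electronic energy between the separate, relaxed molecules of the two sides at B3LYP/6-31G(d)//B3LYP-D3(BJ)/def2-SVP in the gas phase that comes to -11.5 kcal/mol. Then comes a reaction energy in electronic energy between the separate, relaxed molecules of the two sides at M06-2X/6-311+G(d,p)//B3LYP-D3(BJ)/def2-SVP in the gas phase that comes to -9.0 kcal/mol. Beside it stands a reaction energy in electronic energy between the separate, relaxed molecules of the two sides at M06-2X/def2-TZVP//B3LYP-D3(BJ)/def2-SVP in the gas phase that comes to -10.0 kcal/mol. The final value is a reaction energy in electronic energy between the separate, relaxed molecules of the two sides at PBE0-D3(BJ)/def2-TZVP//B3LYP-D3(BJ)/def2-SVP in the gas phase that comes to -6.7 kcal/mol.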